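Student: What does a methoxy group on the carbon that receives the hydrogen do to the barrier of this hydrogen shift in imidazole?

Let us read the structures before any number. The hydrogen member has the reactant `[cH:1]1[cH:3][n:6][cH:9][nH:5]1`, a ring of five atoms with two nitrogens. C1 carries H1, and its neighbours in the ring are C3 and N5. In the product `[CH2:3]1[N:6]=[CH:9][NH+:5]=[C-:1]1` the former H1 sits on C3. Between the two drawings C1-H1 breaks and C3-H1 forms. As drawn, the product has a negative formal charge on C1 and a positive one on N5. The methoxy member, `CO[c:3]1[n:6][cH:9][nH:5][cH:1]1`, is the same ring with a methoxy group on C3 where the other has a hydrogen. The one change therefore sits directly on an atom that gains a bond, and next to the atom that gives H1 away.

A forecaster who saw only the structures weighed several effects. The forecaster reasoned that the oxygen lone pair would feed electron density into the ring, but mistakenly put that density on C3, when such donation enriches the neighbouring C1 instead. It reasoned that H1 would move with the character of a proton, so that the supposedly enriched C3 should accept it more readily. The forecaster argued that a pyramidal C3 between oxygen and N6 would draw extra stabilisation from lone pair donation. It thought that the inductive pull of oxygen should also steady the negative charge developing on C1. The forecaster judged that the conjugation given up by the methoxy group would count for little against all this. It therefore expected the methoxy member to have the lower barrier, and it expected the gap to stay small beside the cost common to both members.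

A word on conventions: energies are given in electronic energy at ωB97X-D3/def2-TZVP in the gas phase, unless something else is named, and a barrier is counted from the reactant as the data set optimised it. The energies at ωB97X-D3/def2-TZVP are those of the data set of Grambow, Pattanaik and Green; the set checked for each saddle point that the motion of the imaginary mode fits the bonds that change and reports no path followed down from any of them; bond orders, charges and any energy named at B3LYP-D3(BJ)/def2-SVP are ours, on the data set's geometries. On which member comes out where, the blind forecast that the methoxy member would have the lower barrier does not hold: the barrier in electronic energy at ωB97X-D3/def2-TZVP in the gas phase (above the reactant as the data set optimised it) for the methoxy member, 66.1 kcal/mol, is higher than that for the hydrogen member, 63.3 kcal/mol. As for the size of the gap, the blind forecast of 3.0 kcal/mol for the gap by which the methoxy member would lie below the other, both barriers taken in electronic energy at ωB97X-D3/def2-TZVP in the gas phase (above the reactant as the data set optimised it), came out 5.8 kcal/mol too large. Stated from one member to the other, the barrier in electronic energy at ωB97X-D3/def2-TZVP in the gas phase (above the reactant as the data set optimised it) of the methoxy member lies 2.8 kcal/mol above that of the hydrogen member.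

Now the two saddle points. The methoxy group stands on C3. The bond to ask about at once is C3-H1, and the optimised structures have a C3-H1 distance of 1.27 Å at the transition state of the hydrogen member and a C3-H1 distance of 1.24 Å at the transition state of the methoxy member. Inside each member the two bonds to H1 can be set side by side: C3-H1 at the transition state of the hydrogen member, 1.27 Å, is shorter than C1-H1, 1.35 Å, and C3-H1 at the transition state of the methoxy member, 1.24 Å, is shorter than C1-H1, 1.45 Å.

For how far the bonds have changed, by bond order is meant the Wiberg bond order in the IAO basis, at B3LYP-D3(BJ)/def2-SVP on the data set's geometries. In the calculation, at the transition state of the hydrogen member, C1-H1 and C3-H1 are about equally far along, and at the transition state of the methoxy member, C1-H1 and C3-H1 are about equally far along. On how evenly the bonds change, the synchronicity at the transition state of the hydrogen member, 0.96, and that at the transition state of the methoxy member, 0.97, are about the same. The shares themselves differ: the mean share of their change in bond order that the two forming and breaking bonds have made at the transition state of the methoxy member, 65%, is larger than that at the transition state of the hydrogen member, 56%. Accordingly, the transition state of the hydrogen member is central, while the transition state of the methoxy member is late. On the product side, the reaction energy in electronic energy at ωB97X-D3/def2-TZVP in the gas phase (between the two sides as the data set optimised them) for the hydrogen member, 49.5 kcal/mol, is lower than that for the methoxy member, 57.6 kcal/mol.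

That leaves the bond on the carbon next to the methoxy group: C1-H1 at the transition state of the hydrogen member, 1.35 Å, is shorter than that bond at the transition state of the methoxy member, 1.45 Å. Does the C1-H1 distance at the transition state go along with the barrier in this pair?

In this pair the lower barrier in electronic energy at ωB97X-D3/def2-TZVP in the gas phase goes with the shorter C1-H1 distance at the transition state.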